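`COC(OC)c1cc[c:9]([N+:7]#[C-:6])cc1`

An isocyano group sits on the benzene ring carbon C9, and a dimethoxymethyl group sits on the ring carbon para to it: `COC(OC)c1cc[c:9]([N+:7]#[C-:6])cc1>>COC(OC)c1cc[c:9]([C:6]#[N:7])cc1`. The step drawn here, read from left to right, is a rearrangement of an isocyanide to a nitrile. The ring is six-membered, all six of its atoms are carbon, and the four ring carbons that carry neither group each bear a hydrogen. The two ring neighbours of C9 are among these four, so neither ortho position of C9 has a substituent. The isocyano group is attached through its nitrogen, so C9 is bonded to N7 and to those two ring neighbours. N7 has two neighbours, C9 and C6, and bears a formal positive charge. C6 has N7 as its one neighbour, bears a formal negative charge and carries no hydrogen. A triple bond joins these two atoms, and their formal charges cancel, so the reactant is a neutral molecule. The dimethoxymethyl group consists of one carbon bearing a hydrogen, two methoxy oxygens and the bond to the ring, and each oxygen links that carbon to a methyl group. The ring separates this carbon from C9, and none of the group's atoms carries a reaction label. Two bonds change in the step: C9-C6 forms and C9-N7 breaks. The triple bond between the carbon and the nitrogen of the group stands on both sides of the arrow, as do the benzene ring and the dimethoxymethyl group, and reactant and product are isomers built from the same atoms. The product is a nitrile: the new bond ties C9 to C6, which now bears the ring carbon and the triple bond, and N7 is a terminal nitrogen with C6 as its one neighbour. Both atoms are formally uncharged in the product. Both barriers count from the reactant at its lowest located minimum, at B3LYP-D3(BJ)/def2-SVP, with geometries and harmonic frequencies of that level, as an ideal gas at 298.15 K and 1 atm; in this class one molecule passes through the saddle point. Added here are the changes in zero-point energy and thermal enthalpy and the entropy term, which is minus the temperature times the change in entropy. 42.2 kcal/mol in electronic energy, 40.7 kcal/mol in free energy: a correction of -1.5 kcal/mol. Four in five of 192 counted reactions of the class show a correction from -1.9 kcal/mol to -1.3 kcal/mol, median -1.5 kcal/mol; here it lies inside that range. Among these reactions a correction of -1.5 kcal/mol brought the electronic barrier to the one in free energy, within a margin of 0.4 kcal/mol, in at least four cases in five. Here: 40.7 kcal/mol with the median correction, 40.7 kcal/mol by the calculation: 0.0 kcal/mol apart, inside the margin.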